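`F[C:6](F)(F)[N+:7]#[C-:9]`

How does C6 get from N7 to C9 in one elementary step? Start with the drawing, `F[C:6](F)(F)[N+:7]#[C-:9]>>F[C:6](F)(F)[C:9]#[N:7]`. On the left, C6 carries three fluorines and is bonded to N7; N7 is triple-bonded to the terminal C9, with a formal plus on N7 and a formal minus on C9. On the right, `[N:7]#[C:9][C:6](F)(F)F`, the same trifluoromethyl group stands on C9, C9 is triple-bonded to N7, and the drawing has neither plus nor minus. So C6-C9 forms and C6-N7 breaks. C9-N7 is drawn triple on both sides. The three fluorines stay on C6 throughout.

Convention for these notes, before any questions: bond orders are Wiberg bond orders in the IAO basis and charges are IAO charges, at B3LYP-D3(BJ)/def2-SVP.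

Now, what is open? How stretched are the two bonds at the saddle point? How far has each come? Where does the saddle point lie between the two ends? Do the atoms keep the charges they start with?

Yardstick from the two ends: C6-N7 measuring 1.41 Å at the reactant end of the path and C6-C9 measuring 1.49 Å at the product end of the path. The saddle point has lengths of 1.85 Å for C6-C9 and 1.90 Å for C6-N7 at the transition state. The optimised structure also has C6-C9 with a bond order of 0.48 and C6-N7 with a bond order of 0.38. The third bond on the list deserves a look too, and there the same structure has C9-N7 with a bond order of 2.43.

As fractions of the whole change, C6-C9 stands at 48% of its change in bond order, and C6-N7 stands at 62% of its change in bond order. On average the two forming and breaking bonds stand at 55% of their change in bond order, and the saddle point is central.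

Does the motion across the saddle involve both bonds? The structure has a single imaginary frequency of 561i cm-1. C6-C9 makes up 53% of the stretching of the two forming and breaking bonds in the imaginary mode, and C6-N7 makes up 47% of the stretching of the two forming and breaking bonds in the imaginary mode. Along the route as a whole, the path runs in one stage.

Next, the charges, set against that formal plus and minus. The moving carbon has a charge of 0.90 e on C6 at the reactant end of the path and a charge of 0.88 e on C6 at the transition state. For the nitrogen, the calculation has a charge of -0.17 e on N7 at the reactant end of the path and a charge of -0.19 e on N7 at the transition state. The terminal carbon has a charge of 0.03 e on C9 at the reactant end of the path and a charge of -0.05 e on C9 at the transition state.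

That leaves the energy. Unless something else is named, an energy here is an enthalpy at PBE0-D3(BJ)/def2-SVP on geometries from B3LYP-D3(BJ)/def2-SVP in the gas phase, and a barrier is counted from the minimum at the reactant end of the path. How high is the climb? The calculation gives a barrier of 53.4 kcal/mol in enthalpy above the minimum at the reactant end of the path at PBE0-D3(BJ)/def2-SVP//B3LYP-D3(BJ)/def2-SVP in the gas phase. And where does the step end? It closes with a reaction energy in enthalpy between the minima at the two ends of the path at PBE0-D3(BJ)/def2-SVP//B3LYP-D3(BJ)/def2-SVP in the gas phase that comes to -12.0 kcal/mol.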